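A: The forecaster's first thought on seeing `C/[CH:8]=[CH:2]\[CH2:9][O:4]/[CH:3]=[CH:6]/c1ccc(C(F)(F)F)cc1>>C[C@@H:8]([CH:2]=[CH2:9])[C@@H:6](c1ccc(C(F)(F)F)cc1)[CH:3]=[O:4]` was that an enol ether should become a carbonyl.

B: Walk me through the drawing. Which atoms carry what?

A: O4 stands between C9 and C3. C3 is double-bonded to C6, and C6 bears the aryl ring with its trifluoromethyl group. C9 is joined to C2, C2 is double-bonded to C8, and C8 bears the methyl group.

B: And the bonds that change?

A: C6-C8 forms and O4-C9 breaks. C3-O4 rises to a double bond. C9-C2 rises to a double bond. C6-C3 drops to a single bond. C2-C8 drops to a single bond.

A: As drawn, from left to right, this step is a Claisen-type [3,3]-sigmatropic rearrangement of an allyl vinyl or allyl aryl ether, sulfide or amine.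

B: What did the forecaster make of the two substituents?

A: The forecaster reasoned that the aryl group on C6 would stabilize partial radical or anionic character there. It reasoned that this would loosen the forming bond and bring the barrier down somewhat. It thought the methyl on C8 would loosen that bond slightly too.

B: And the boat?

A: The forecaster reasoned that a boat would suffer eclipsing across the six-atom array. It expected this to place the barrier above that of a chair.

B: What lengths did that lead to?

A: The forecaster expected a long forming bond. It reasoned that the breaking bond would be stretched less in absolute terms, because carbon-oxygen bonds would start out shorter.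

B: And the position of the saddle point on the path?

A: It judged that the pull toward the carbonyl would leave the transition state roughly midway along the path.

B: What shape does the calculation give the saddle point?

A: The reacting atoms form a ring of six atoms in a boat, lying roughly as in the boat form of cyclohexane.

B: Start with the bond that forms.

A: The saddle point has C6-C8 at 2.52 Å at the transition state. The forecast of 2.30 Å for C6-C8 is 0.22 Å shorter than the calculated value.

B: Where does it end up?

A: On the other side of the barrier stands C6-C8 at 1.56 Å at the product end of the path.

B: Now the bond that breaks.

A: It starts with O4-C9 at 1.43 Å at the reactant end of the path. At the saddle point the calculation has O4-C9 at 2.06 Å at the transition state. The forecast of 1.98 Å for O4-C9 is 0.08 Å shorter than the calculated value and counts as a hit.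

B: Bond orders next. What do they add?

A: Bond orders are Wiberg bond orders in the IAO basis and charges are IAO charges, at B3LYP-D3(BJ)/def2-SVP. The forming and breaking bonds stand at a C6-C8 bond order of 0.22 at the transition state and an O4-C9 bond order of 0.33.

B: The four bonds in between?

A: On the way to double bonds stand a C3-O4 bond order of 1.47 and a C9-C2 bond order of 1.44. On the way to single bonds stand a C6-C3 bond order of 1.42 and a C2-C8 bond order of 1.50.

B: How far has each of the two main bonds come?

A: C6-C8 has covered 23% of the way to its product bond order. O4-C9 has covered 65% of the way to its product bond order. The two forming and breaking bonds have made 44% of their change in bond order on average. The blind forecast that the transition state would be central holds: this is a central transition state.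

B: In what sequence do they move?

A: Along the path C6-C8 lags behind O4-C9. Along the path the bonds change in one stage.

B: Does charge shift on the atoms of the breaking bond?

A: O4 carries a charge of -0.31 e on O4 at the reactant end of the path and then a charge of -0.42 e on O4 at the transition state. For C9 the pair is a charge of -0.05 e on C9 at the reactant end of the path and a charge of -0.14 e on C9 at the transition state.

B: Then the energies. What is the balance of the whole step?

A: The level is ωB97M-V/def2-TZVP//B3LYP-D3(BJ)/def2-SVP in the gas phase, the energies are given in electronic energy and a barrier is counted from the reactant at its lowest located minimum, unless something else is named. The whole step comes to a reaction energy of -14.3 kcal/mol at ωB97M-V/def2-TZVP//B3LYP-D3(BJ)/def2-SVP in the gas phase, in electronic energy, between the reactant and the product, each at its lowest located minimum.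

B: And the climb?

A: With the saddle point and the minima on both sides kept as optimised at B3LYP-D3(BJ)/def2-SVP, the barrier in electronic energy above the reactant at its lowest located minimum in the gas phase comes to 29.7 kcal/mol at B3LYP-D3(BJ)/def2-SVP, 27.8 kcal/mol at B3LYP-D3(BJ)/def2-TZVP, 33.6 kcal/mol at PBE0-D3(BJ)/def2-SVP, 32.1 kcal/mol at PBE0-D3(BJ)/def2-TZVP and 36.1 kcal/mol at ωB97M-V/def2-TZVP. The blind forecast of 32.0 kcal/mol for the barrier in electronic energy above the reactant at its lowest located minimum at ωB97M-V/def2-TZVP//B3LYP-D3(BJ)/def2-SVP in the gas phase lies 4.1 kcal/mol under the calculated value.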